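Exam question: trace the reaction `[CH:6]#[N+:3][CH2-:2].FC(F)(F)[N:7]=[CH2:1]>>FC(F)(F)[N:7]1[CH2:2][N:3]=[CH:6][CH2:1]1` along its path, and state where the transition state lies, how high it stands and in what order the new bonds form.

As drawn, from left to right, this step is a 1,3-dipolar cycloaddition of a nitrile ylide to an imine.

The answer starts at the reactant end, with the two reactants as drawn. One reactant, `[CH:6]#[N+:3][CH2-:2]`, is a chain of three heavy atoms, with C6 at one end, N3 in the middle and C2 at the other end. C6 carries one hydrogen and is joined to N3 by a triple bond. N3 bears the formal positive charge. C2 is a methylene end and bears the formal negative charge. The other reactant, `FC(F)(F)[N:7]=[CH2:1]`, has a double bond between the methylene carbon C1 and N7, and N7 carries the trifluoromethyl group.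

The product `FC(F)(F)[N:7]1[CH2:2][N:3]=[CH:6][CH2:1]1` shows what has to happen. Two bonds form, C6-C1 and C2-N7. C6 bonds to C1 and C2 bonds to N7, so the chain of three atoms closes onto the double bond. C1-N7 drops to a single bond. The drawn product holds a five-membered ring. Going round it, one meets N7, C2, N3, C6 and C1. N3 now has a double bond to C6 and carries no formal charge, C6 keeps its hydrogen, and the trifluoromethyl group stays on N7.

The place of the barrier and the order of the two new bonds are matters for the calculation. Unless something else is named, an energy here is an electronic energy at B3LYP-D3(BJ)/def2-SVP in the gas phase, and a barrier is counted from the complex of the two partners. Bond orders are Wiberg bond orders in the IAO basis and charges are IAO charges.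

Where on the path does the transition state lie? The transition state comes at 22% of the stretch of the path in which the bonds change. The bonds to look at there are C6-C1 and C2-N7: 22% into the stretch of the path in which the bonds change, the electronic energy at B3LYP-D3(BJ)/def2-SVP in the gas phase stands at 1.6 kcal/mol above the complex of the two partners; C6-C1 is 2.22 Å long (bond order 0.32), C2-N7 is 2.69 Å long (0.13).

How high is this barrier? The calculation gives a 1.6 kcal/mol barrier in electronic energy above the complex of the two partners at B3LYP-D3(BJ)/def2-SVP in the gas phase. Beside it stands a 2.5 kcal/mol barrier in electronic energy above the complex of the two partners at ωB97M-V/def2-TZVP//B3LYP-D3(BJ)/def2-SVP in the gas phase.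

How far have the two forming bonds come at the transition state? The two forming bonds have made 18% of their change in bond order at the transition state, on average: by that measure (under 40% early, over 60% late) it is early; where it lies on the way, in per cent of the stretch, is another measure.

Do C6-C1 and C2-N7 change together or one after the other? Along the path C2-N7 lags behind C6-C1. Where on the path does each of them reach the middle of its change? C6-C1 reaches half of its change at 36% of the stretch of the path in which the bonds change, and C2-N7 reaches half of its change at 61% of that stretch. The path has a single stage.

The atoms to read at the next point are again C6, C1, C2 and N7: 76% into the stretch of the path in which the bonds change, the electronic energy at B3LYP-D3(BJ)/def2-SVP in the gas phase stands at 29.9 kcal/mol below the complex of the two partners; C6-C1 is 1.53 Å long (bond order 0.97), C2-N7 is 2.07 Å long (0.64).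

The point at 76% of that stretch is not the path's end: its energy stands 31.7 kcal/mol above the minimum at the product end of the path. The step has a reaction energy of -61.6 kcal/mol in electronic energy between the minima at the two ends of the path at B3LYP-D3(BJ)/def2-SVP in the gas phase.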